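What can be said before any calculation is consulted? Only what the drawing shows. The ethyl member serves as the example: `CCC(C)(C)[C:8]#[CH:7].C[S:4][OH:2]>>CCC(C)(C)[C:8](=[CH2:7])[S@:4](C)=[O:2]`. The alkyne `[CH:7]#[C:8]C(C)(C)CC` ends in C7, which carries a single hydrogen. Its neighbour C8 carries a quaternary carbon, and that carbon bears two methyl groups and the ethyl group. The other reactant, `C[S:4][OH:2]`, has S4 bonded to a methyl group and to O2, and O2 carries H2.

Which bonds have to change? Comparing the two sides settles that. Two bonds form, C7-H2 and C8-S4, and one breaks, O2-H2. H2 therefore passes from O2 to C7, and S4 ends up on C8 with O2 still attached to it, now drawn with a double bond. C7-C8 is drawn triple on the left and double on the right, and C7 becomes a methylene end in `C=C([S@](C)=O)C(C)(C)CC`. All of this is common ground for the four members.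

What, then, differs? The sulfur reactant stays the same throughout, and the alkyne changes in one place. In `[CH:7]#[C:8]C(C)(C)CCC` the ethyl group has given way to a propyl group, one methylene unit extended. In `[CH:7]#[C:8]C(C)(C)c1ccc(Br)cc1` a benzene ring stands in that position, with bromine opposite the point of attachment. In `[CH:7]#[C:8]C(C)(C)CC#N` it is a methylene carrying a cyano group. Where does this variation sit relative to the reacting atoms? In every member the varied group hangs on the quaternary carbon, which is bonded to C8, and that quaternary carbon with its two methyl groups stays the same. None of the varied groups is bonded directly to C7, C8, S4, O2 or H2.

The drawings allow two groupings. By the atom that joins the varied group to the quaternary carbon, the ethyl, propyl and cyanomethyl members go together, each joined through a methylene carbon, and the 4-bromophenyl member stands apart, joined through a ring carbon. By what stands at the outer end of the group, the ethyl and propyl members go together, each ending in a methyl group, while the cyanomethyl member ends in its cyano group and the 4-bromophenyl member in its bromine-bearing ring.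

That is as far as drawing goes, and it leaves the real questions open. How high is the barrier in each member? Does either grouping show up in it? And what else, if anything, differs from member to member alongside it? Each of these needs a number, and a number needs a convention: energies are given in electronic energy at ωB97M-V/def2-TZVP//B3LYP-D3(BJ)/def2-SVP in the gas phase, unless something else is named, and a barrier is counted from the separated molecules.

How high is the climb? In rising order of the barrier in electronic energy above the separated molecules at ωB97M-V/def2-TZVP//B3LYP-D3(BJ)/def2-SVP in the gas phase: the 4-bromophenyl member, 10.0 kcal/mol; the propyl member, 12.7 kcal/mol, and the cyanomethyl member, 13.0 kcal/mol, and the ethyl member, 13.0 kcal/mol, about the same. Across the series the calculation puts a range of 3.0 kcal/mol between the lowest and the highest value of the barrier in electronic energy above the separated molecules at ωB97M-V/def2-TZVP//B3LYP-D3(BJ)/def2-SVP in the gas phase in the series.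

A set of barriers alone leaves open what goes with them, and a careful reader takes the candidates one at a time. The energy of the whole change is the obvious place to begin. How much does it differ between the members? In rising order of the reaction energy in electronic energy between the separate, relaxed molecules of the two sides at ωB97M-V/def2-TZVP//B3LYP-D3(BJ)/def2-SVP in the gas phase: the 4-bromophenyl member, -30.4 kcal/mol; the propyl member, -28.6 kcal/mol, and the ethyl member, -28.4 kcal/mol, and the cyanomethyl member, -28.2 kcal/mol, about the same.

Next comes the saddle point itself, and here the terms need fixing: the charges are IAO charges and the bond orders are of Wiberg's kind, in the IAO basis, at B3LYP-D3(BJ)/def2-SVP. Where on the path does that saddle point stand? The transition state is central in all four members.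

That statement is coarse. The individual distances have to be examined. What is the new bond between carbon and sulfur doing at that point? In rising order of the length of C8-S4 at the transition state: the 4-bromophenyl member, 2.37 Å; the cyanomethyl member, 2.41 Å, and the ethyl member, 2.42 Å, and the propyl member, 2.43 Å, about the same.

The moving hydrogen is a separate question, with two distances to inspect in each member. The saddle point of the 4-bromophenyl member has a C7-H2 distance of 1.46 Å at the transition state of the 4-bromophenyl member and an O2-H2 distance of 1.15 Å. How do these two bonds stand relative to each other? O2-H2 and C7-H2 are about equally far along at the transition state of the 4-bromophenyl member.

One member proves nothing for another. The check is repeated. The ethyl saddle point shows a C7-H2 distance of 1.43 Å at the transition state of the ethyl member and an O2-H2 distance of 1.17 Å. On progress, O2-H2 and C7-H2 are about equally far along at the transition state of the ethyl member. The two remaining members need the same question: at the transition state of the propyl member, O2-H2 and C7-H2 are about equally far along, and O2-H2 and C7-H2 are about equally far along at the transition state of the cyanomethyl member.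

One quantity is left to inspect, the charge on the atoms that react. What does C7, the atom receiving H2, carry in each member? The three members with a plain comparison among them have a charge of -0.37 e on C7 at the transition state of the ethyl member, a charge of -0.37 e on C7 at the transition state of the propyl member and a charge of -0.37 e on C7 at the transition state of the 4-bromophenyl member. The remaining one has a charge of -0.35 e on C7 at the transition state of the cyanomethyl member. And the hydrogen in transit? H2 has a charge of 0.26 e on H2 at the transition state of the 4-bromophenyl member, and in the member with the cyano group it has a charge of 0.26 e on H2 at the transition state of the cyanomethyl member.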